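The bonds to be made and changed can be read by atom label from this drawing: `C[c:5]1[n:11][n:2][cH:8][n:9][n:4]1.CN(C)[CH:10]=[CH2:1]>>CN(C)[C@@H:10]1[C@H:8]2[N:2]=[N:11][C@:5](C)([N:4]=[N:9]2)[CH2:1]1`. The step drawn here, read from left to right, is a Diels-Alder reaction of an azine with an alkene.

Two bonds form, C5-C1 and C8-C10, and each joins a carbon of one molecule to a carbon of the other. The azine is a six-membered ring of two carbons and four nitrogens. The ring runs C5, N11, N2, C8, N9, N4 and back to C5, so C5 and C8 stand opposite each other, with two nitrogens on each path between them. C5 carries a methyl group and C8 carries a hydrogen. The alkene has one carbon-carbon double bond, C1-C10. C10 carries a dimethylamino group and a hydrogen, and C1 is the methylene end with its two hydrogens. As drawn, C5 takes the methylene end and C8 takes the carbon with the dimethylamino group.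

In the same step, C1-C10 drops to a single bond. Inside the azine ring, C5-N4, N9-C8, C5-N11 and N2-C8 each drop to a single bond, while N4-N9 and N11-N2 each rise to a double bond. No bond breaks outright, and all six ring atoms of the azine stay in the product.

The product is one bicyclic molecule with C5 and C8 as its bridgeheads, linked by three bridges of two atoms each: two nitrogen-nitrogen double bonds and the two-carbon unit from the alkene. C5 now bears the methyl group, N4, N11 and C1. C8 bears its hydrogen, N2, N9 and C10. C10 bears the dimethylamino group, a hydrogen, C8 and C1, and C1 bears two hydrogens, C5 and C10.

Both barriers count from the separated molecules, at B3LYP-D3(BJ)/def2-SVP, with geometries and harmonic frequencies of that level, as ideal gases at 298.15 K and 1 atm each; in this class two molecules meet at the saddle point. Added here are the changes in zero-point energy and thermal enthalpy and the entropy term, which is minus the temperature times the change in entropy. The barrier goes from 4.1 kcal/mol in electronic energy to 19.9 kcal/mol in free energy: by +15.8 kcal/mol. Two molecules become one unit at the saddle point, so free motion turns into vibration: the entropy term alone comes to +14.6 kcal/mol. 223 reactions of the class are counted: their median correction is +16.0 kcal/mol, and four of five run from +15.1 kcal/mol to +17.0 kcal/mol; here it lies inside that range. For a further reaction of the class: its electronic barrier plus 16.0 kcal/mol, margin 1.0 kcal/mol: enough in at least four of five counted reactions. This reaction's own sum, 20.1 kcal/mol, misses the computed 19.9 kcal/mol by 0.2 kcal/mol: inside the margin.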